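Start with what sits where on the drawing. On the diene `[CH2:8]=[C:5](C)[C:4](=[CH2:2])OC` a methoxy group stands on C4 and a methyl group on C5, and the two ends of the diene, C2 and C8, are bare methylene carbons. C2 is attached to the methoxy-bearing carbon, and C8 is attached to the methyl-bearing one. On the aldehyde `[O:6]=[CH:9]CF` the carbonyl carbon C9 carries a fluoromethyl group and a hydrogen. Written with its labels, the whole step is `CO[C:4]([C:5](C)=[CH2:8])=[CH2:2].FC[CH:9]=[O:6]>>CO[C:4]1=[C:5](C)[CH2:8][O:6][C@H:9](CF)[CH2:2]1`.

As drawn, from left to right, this step is a hetero-Diels-Alder reaction of a diene with a heterodienophile.

Two bonds form, C2-C9 and C8-O6. C4-C5 rises to a double bond, while C2-C4, C5-C8 and C9-O6 each drop to a single bond. The product `CO[C:4]1=[C:5](C)[CH2:8][O:6][C@H:9](CF)[CH2:2]1` holds a ring of six atoms, with the methoxy group still on C4.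

From the structures one would expect the methoxy group on C4 to push electron density toward C2. That should make C2 the nucleophilic end that attacks the aldehyde carbon C9. The fluoromethyl group should pull electrons inductively and lower the carbonyl antibonding orbital, which should ease the barrier against an unactivated aldehyde. For the overall energy, the forecaster reasoned that pi bonds would be traded for a new carbon-carbon single bond and a new carbon-oxygen single bond. It expected less energy to be released than in the all-carbon case because a carbon-oxygen double bond would be given up. The retained enol ether should favour the product as well.

So how high is the climb? For the figures ahead, here the level is ωB97M-V/def2-TZVP//B3LYP-D3(BJ)/def2-SVP in the gas phase, energies are told in electronic energy and a barrier is measured from the separated molecules, save where something else is named. This step's numbers are for its exo transition state. The calculation gives a barrier of 20.4 kcal/mol above the separated molecules, in electronic energy at ωB97M-V/def2-TZVP//B3LYP-D3(BJ)/def2-SVP in the gas phase. The blind forecast of 21.0 kcal/mol for the barrier in electronic energy above the separated molecules at ωB97M-V/def2-TZVP//B3LYP-D3(BJ)/def2-SVP in the gas phase lies 0.6 kcal/mol over the calculated value and counts as a hit.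

A chemist heating a flask cares about more than the bare electronic energy, so it pays to walk through the other kinds of energy one at a time. The first stop is a barrier of 22.7 kcal/mol above the separated molecules, in electronic energy with zero-point energy at ωB97M-V/def2-TZVP//B3LYP-D3(BJ)/def2-SVP in the gas phase. Next comes a barrier of 21.8 kcal/mol above the separated molecules, in enthalpy at ωB97M-V/def2-TZVP//B3LYP-D3(BJ)/def2-SVP in the gas phase. Free energy then brings a barrier of 35.9 kcal/mol above the separated molecules, in free energy (harmonic, 1 atm) at ωB97M-V/def2-TZVP//B3LYP-D3(BJ)/def2-SVP in the gas phase. The treatment of low modes gives a barrier of 36.1 kcal/mol above the separated molecules, in free energy (low modes after Grimme, 1 atm) at ωB97M-V/def2-TZVP//B3LYP-D3(BJ)/def2-SVP in the gas phase.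

The standard state of a free energy for dissolved molecules is the fixed concentration at which each species is counted. On that footing the harmonic treatment gives a barrier of 34.0 kcal/mol above the separated molecules, in free energy (harmonic, 1 M) at ωB97M-V/def2-TZVP//B3LYP-D3(BJ)/def2-SVP in the gas phase. The low-mode treatment at the same concentration gives a barrier of 34.2 kcal/mol above the separated molecules, in free energy (low modes after Grimme, 1 M) at ωB97M-V/def2-TZVP//B3LYP-D3(BJ)/def2-SVP in the gas phase.

All of these start the count from the separated molecules. The two partners can also sit together as a complex, and the count can start there instead. From that starting point the calculation has a barrier of 23.9 kcal/mol above the complex of the two partners, in electronic energy at ωB97M-V/def2-TZVP//B3LYP-D3(BJ)/def2-SVP in the gas phase. For enthalpy the figure is a barrier of 24.0 kcal/mol above the complex of the two partners, in enthalpy at ωB97M-V/def2-TZVP//B3LYP-D3(BJ)/def2-SVP in the gas phase. The free-energy counterpart is a barrier of 28.4 kcal/mol above the complex of the two partners, in free energy (harmonic, 1 M) at ωB97M-V/def2-TZVP//B3LYP-D3(BJ)/def2-SVP in the gas phase. With the low modes treated as before, the figure is a barrier of 27.2 kcal/mol above the complex of the two partners, in free energy (low modes after Grimme, 1 M) at ωB97M-V/def2-TZVP//B3LYP-D3(BJ)/def2-SVP in the gas phase.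

Where does the step lead? The path ends with a reaction energy that comes to -23.4 kcal/mol between the minima at the two ends of the path, in electronic energy at ωB97M-V/def2-TZVP//B3LYP-D3(BJ)/def2-SVP in the gas phase. The calculation also holds a reaction energy that comes to -21.9 kcal/mol between the minima at the two ends of the path, in electronic energy at B3LYP-D3(BJ)/def2-SVP in the gas phase. The two sides come to a reaction energy that comes to -26.9 kcal/mol between the separate, relaxed molecules of the two sides, in electronic energy at ωB97M-V/def2-TZVP//B3LYP-D3(BJ)/def2-SVP in the gas phase. The blind forecast of -26.0 kcal/mol for the reaction energy in electronic energy between the separate, relaxed molecules of the two sides at ωB97M-V/def2-TZVP//B3LYP-D3(BJ)/def2-SVP in the gas phase lies 0.9 kcal/mol over the calculated value and counts as a hit.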